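The 2-pyridyl member is `C[C:2](=[O:8])[C:5](c1ccccn1)=[C:10]=[O:9].CO[C:3]#[CH:1]>>CO[c:3]1[o:8][c:2](C)[c:5](-c2ccccn2)[c:10](=[O:9])[cH:1]1` and the 3-pyridyl member is `C[C:2](=[O:8])[C:5](c1cccnc1)=[C:10]=[O:9].CO[C:3]#[CH:1]>>CO[c:3]1[o:8][c:2](C)[c:5](-c2cccnc2)[c:10](=[O:9])[cH:1]1`.

The two reactions shown share their class: either one, taken from left to right as drawn, is a [4+2] cycloaddition of an alpha-oxoketene with an alkyne to a 4H-pyran-4-one.

Same in both members: the alkyne and every labelled atom. On the left-hand side of each stand two molecules. One is the alkyne, with a methoxy group on C3 and a hydrogen on C1. The other is the alpha-oxoketene, where C2 carries a methyl group and a double bond to O8, and C5 links C2 to the ketene unit of C10 and O9. On the right-hand side of each stands one molecule, whose ring runs O8, C2, C5, C10, C1, C3 and back to O8. New on the right: O8-C3 and C10-C1, the two bonds that close the ring. No pair of atoms bonded on the left comes apart on the right, so the losses are in drawn bond order alone. O8-C2 drops to a single bond, and so does C5-C10. C2-C5 rises to a double bond. C3-C1, a triple bond on the left, is a double bond on the right.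

The one changed group is the pyridyl ring. It sits on C5 on both sides, an atom whose bonds change, and C5 is next to C10, which takes a new bond. In the 2-pyridyl member the ring nitrogen is bonded directly to the ring carbon that holds C5. In the 3-pyridyl member one ring carbon stands between that carbon and the ring nitrogen.

Lower means further towards the negative; at 1.0 kcal/mol or less apart, two reaction energies are too close to call; one definition serves both members: right-hand side less left-hand side, taken between the separate, relaxed molecules of the two sides; what is compared throughout is the electronic reaction energy in the gas phase; the same structures, those optimised at B3LYP-D3(BJ)/def2-SVP, are used at both levels.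

The reaction energies at M06-2X/def2-TZVP are -69.0 kcal/mol (the 2-pyridyl member) and -71.7 kcal/mol (the 3-pyridyl member), so that the 3-pyridyl member lies 2.7 kcal/mol lower.

Taken at ωB97M-V/def2-TZVP, the reaction energy is -69.7 kcal/mol in the 2-pyridyl member's case and -73.0 kcal/mol in the 3-pyridyl member's; the 3-pyridyl member's reaction energy is the lower of the two, by 3.3 kcal/mol.

Run the 3-pyridyl member's reaction forwards and the 2-pyridyl member's backwards, on paper: the energy of that exchange is the 3-pyridyl member's reaction energy less the 2-pyridyl member's.

The step from M06-2X/def2-TZVP to ωB97M-V/def2-TZVP changes the reaction energy of the 2-pyridyl member by -0.7 kcal/mol and that of the 3-pyridyl member by -1.3 kcal/mol; with its sign, the difference is -2.7 kcal/mol before and -3.3 kcal/mol after the change, 0.6 kcal/mol apart.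

Within the class (335 counted pairs from 231 reactions), one reaction energy shifts by 0.5 kcal/mol and a pair's difference by 0.3 kcal/mol (median sizes); in eight pairs out of ten the difference changes by 0.6 kcal/mol at most; of 215 pairs with a lower member at M06-2X/def2-TZVP, that member is still the lower at ωB97M-V/def2-TZVP in 203, the other one in none, and the call is too close in 12; this pair was itself counted for the class.

If a further pair from the class is to be judged, the difference at M06-2X/def2-TZVP serves as the estimate at ωB97M-V/def2-TZVP, to within 0.6 kcal/mol eight times out of ten; the lower member stays the lower in 203 of 215 pairs that can be ranked; for a single reaction energy the median shift is 0.5 kcal/mol: above a difference's 0.3 kcal/mol, yet under twice that; what is measured is the change of level, not the error of either level.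

In this pair the difference changes by 0.6 kcal/mol, within the rule's 0.6 kcal/mol; the 3-pyridyl member stays the lower member, at M06-2X/def2-TZVP and at ωB97M-V/def2-TZVP.

How often such an estimate holds was counted on some computed cases of the class; for further cases it may hold less often.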